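`N#C[CH:9]=[CH2:4].O=[N+]([O-])c1ccc([C:8](=[O:7])[O:10][OH:2])cc1>>N#C[C@H:9]1[CH2:4][O:2]1.O=[N+]([O-])c1ccc([C:8]([OH:7])=[O:10])cc1`

`O=C(C(F)(F)F)[CH:9]=[CH2:4].O=[N+]([O-])c1ccc([C:8](=[O:7])[O:10][OH:2])cc1>>O=C(C(F)(F)F)[C@H:9]1[CH2:4][O:2]1.O=[N+]([O-])c1ccc([C:8]([OH:7])=[O:10])cc1`

Each of the two reactions drawn here, read from left to right, is an epoxidation of an alkene by a peracid (the Prilezhaev reaction).

One thing differs between the two drawings: the group on C9. In the cyano member, C9 carries a cyano group, bonded through its carbon. In the trifluoroacetyl member, C9 carries a trifluoroacetyl group, a carbonyl whose carbon is bonded to C9 and to a trifluoromethyl group. Worth remembering: C9 is itself a reacting atom, and the changed group stands directly on an atom that gains a bond.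

The rest of each alkene is plain: C4 is a methylene end, double-bonded to C9, and C9 also holds one hydrogen. The peracid is the same in both members: a benzene ring with a nitro group para to C8. C8 is double-bonded to O7 and single-bonded to O10, O10 is bonded to O2, and O2 bears H2.

The bond changes are the same for both members. C4-O2 and C9-O2 form, and C4-C9 drops to a single bond, which closes a three-membered ring of C4, C9 and O2. O2-O10 breaks, O2-H2 breaks, and H2-O7 forms. At the peracid's carbon, C8-O7 drops to a single bond and O10-C8 rises to a double bond.

Products: each member gives an epoxide with its own group on C9. Both also give the same para-nitrobenzoic acid, with the former H2 on O7 and O10 as the carbonyl oxygen.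

The zero of both barriers is the separated molecules; the energies at both levels rest on the geometries optimised at B3LYP-D3(BJ)/def2-SVP; every barrier below is an electronic energy in the gas phase; gaps of 1.0 kcal/mol or less are left uncalled.

At B3LYP-D3(BJ)/def2-SVP the calculation gives 16.3 kcal/mol for the cyano member and 15.0 kcal/mol for the trifluoroacetyl member: the trifluoroacetyl member has the lower barrier, by 1.3 kcal/mol.

For the cyano member the barrier at ωB97M-V/def2-TZVP is 29.3 kcal/mol, for the trifluoroacetyl member it is 27.4 kcal/mol: the trifluoroacetyl member has the lower barrier, by 1.9 kcal/mol.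

Going from B3LYP-D3(BJ)/def2-SVP to ωB97M-V/def2-TZVP, the barrier of the cyano member moves by +13.0 kcal/mol, that of the trifluoroacetyl member by +12.4 kcal/mol; the gap, the trifluoroacetyl member's barrier less the cyano member's, goes from -1.3 kcal/mol to -1.9 kcal/mol: a move of 0.6 kcal/mol.

Across 474 counted pairs of 397 reactions in this class, a single barrier moves by a median of 11.5 kcal/mol, the gap of a pair by a median of 0.7 kcal/mol, signs left aside; eight of ten gaps stay within 1.3 kcal/mol; of the 354 pairs whose gap is called at B3LYP-D3(BJ)/def2-SVP, the order at ωB97M-V/def2-TZVP is the same in 334, the reverse in 2 and too close to call in 18; this pair is one of those counted.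

Should a further pair of this class come up, the gap at ωB97M-V/def2-TZVP is estimated as the gap at B3LYP-D3(BJ)/def2-SVP, plus or minus 1.3 kcal/mol in eight cases of ten; the barriers themselves move at least twice as far: 11.5 kcal/mol in the median against 0.7 kcal/mol; none of these numbers says how accurate either level is.

For this pair the gap's move is 0.6 kcal/mol: within the 1.3 kcal/mol that covers eight cases of ten; the pair's order holds: the trifluoroacetyl member has the lower barrier at B3LYP-D3(BJ)/def2-SVP and at ωB97M-V/def2-TZVP.

How often such an estimate holds was counted on some computed cases of the class; for further cases it may hold less often.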